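A: Here is the step: `C[C:3](N)([CH3:8])[C@H:6](N)[OH:2]>>C[C@:3](N)([OH:2])[C@@H:6](N)[CH3:8]`. The forecaster thought at once of a double shift across the bond joining C3 and C6. It reasoned that the methyl group and the hydroxyl group would cross over that bond in a single transition state.

B: What cost did the forecaster attach to that crossing?

A: The forecaster argued that two sigma bonds would weaken while the two new ones were only partly made. It judged such a bridged four-centre arrangement to be expensive. It thought a methyl group a poor bridging partner because its carbon would have to become roughly five-coordinate. The forecaster assumed the hydroxyl group to be a better partner because its lone pairs could hold it over both carbons. The amino groups on C3 and C6 should trim the barrier somewhat by donating into the carbon framework.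

B: And the look of the transition state?

A: The forecaster reasoned that reactant and product should lie close in energy because each of the two carbons keeps an amino group. It inferred a transition state roughly midway with both groups bridging almost evenly. The forming C3-O2 bond should be stretched well beyond a normal single bond but still clearly bonding. The forming C6-C8 bond should be the longer of the two because carbon-carbon bonds start out longer and a bridging methyl would sit farther out.

B: How high is the climb?

A: Unless something else is named, an energy here is an electronic energy at ωB97M-V/def2-TZVP on geometries from B3LYP-D3(BJ)/def2-SVP in the gas phase, and a barrier is counted from the minimum at the reactant end of the path. The calculation gives a barrier in electronic energy above the minimum at the reactant end of the path at ωB97M-V/def2-TZVP//B3LYP-D3(BJ)/def2-SVP in the gas phase that comes to 89.3 kcal/mol. The blind forecast of 49.0 kcal/mol for the barrier in electronic energy above the minimum at the reactant end of the path at ωB97M-V/def2-TZVP//B3LYP-D3(BJ)/def2-SVP in the gas phase came out 40.3 kcal/mol too low.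

B: And the two ends of the path?

A: The overall step comes with a reaction energy in electronic energy between the minima at the two ends of the path at ωB97M-V/def2-TZVP//B3LYP-D3(BJ)/def2-SVP in the gas phase that comes to -4.1 kcal/mol.

B: What marks the saddle point itself?

A: The optimised structure has a single imaginary frequency of 721i cm-1.

B: Take the carbon-carbon bond that forms between C6 and C8.

A: The path holds C6-C8 measuring 1.53 Å at the product end of the path and C6-C8 measuring 2.08 Å at the transition state. The forecast of 2.15 Å for C6-C8 came out 0.07 Å too long, which counts as a hit.

B: Now the carbon-oxygen bond that forms between C3 and O2.

A: Here the calculation places C3-O2 measuring 1.45 Å at the product end of the path and C3-O2 measuring 2.47 Å at the transition state. The forecast of 1.95 Å for C3-O2 came out 0.52 Å too short. The guess that C6-C8 would be the longer forming bond at the transition state does not hold.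

B: What of the two bonds that break?

A: One shows C3-C8 measuring 1.54 Å at the reactant end of the path and C3-C8 measuring 2.23 Å at the transition state. The other shows C6-O2 measuring 1.42 Å at the reactant end of the path and C6-O2 measuring 2.08 Å at the transition state. The hydroxyl group thus bridges less evenly than forecast, sitting closer to C6 than to C3. A word on the electronic measures: bond orders are Wiberg bond orders in the IAO basis and charges are IAO charges, at B3LYP-D3(BJ)/def2-SVP.

B: Then how far has each bond come?

A: C6-C8 has made 42% of its change in bond order at the transition state, and C3-O2 has made 2% of its change in bond order. On the breaking side, C3-C8 has made 73% of its change in bond order, and C6-O2 has made 70% of its change in bond order.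

B: Where does the charge sit on the two atoms that migrate?

A: The oxygen carries -0.55 e on O2 at the reactant end of the path and -0.88 e on O2 at the transition state. The methyl carbon carries -0.40 e on C8 at the reactant end of the path and -0.51 e on C8 at the transition state.

B: And the four bonds as a set?

A: On average the four forming and breaking bonds stand at 47% of their change in bond order. The blind forecast that the transition state would be central holds: the transition state is central.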